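We begin with what the forecaster could see: the structures, the bonds that change and the question asked. Every energy, length and charge of the calculation stayed hidden from it. On the board we draw the same step: `CC(C)Oc1cnc[c:5]([N:7]=[N+:3]=[N-:1])[n:4]1>>CC(C)Oc1cnc[c:5]2[n:7][n:3][n:1][n:4]12`

The step drawn here, read from left to right, is an azide-tetrazole ring closure.

Let us read the left side slowly. A six-membered ring holds two ring nitrogens and carries an isopropoxy group. N4 stands between C5 and the carbon with that group. On C5 hangs the chain of three nitrogens, N7, N3 and N1, with N1 at its end. On the right side a five-membered ring is fused to the six-membered one. One bond forms, N4-N1, and nothing drawn breaks.

What can we reason from that alone? The forecaster reasoned that the azide chain must bend away from its linear arrangement on the way to closure. It thought the six-membered ring would be partly disturbed at the transition state. The forecaster concluded that these two demands would make up the barrier. It expected the reactant to need the conformer with the chain pointing toward N4, and it judged that the lowest minimum would likely be the other rotamer. That turn should add a small amount to a barrier counted from the lowest minimum.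

For the forming bond, the forecaster pictured the two nitrogens coming in from a nonbonded separation toward a normal single bond. It guessed a distance between those two ends for the transition state. The forecaster concluded that the transition state would stand centrally along the path.

Now we turn to the calculation. Here the level is ωB97M-V/def2-TZVP//B3LYP-D3(BJ)/def2-SVP in the gas phase, energies are told in electronic energy and a barrier is measured from the reactant at its lowest located minimum, save where something else is named.

How high is the climb? The calculation gives a barrier of 23.3 kcal/mol at ωB97M-V/def2-TZVP//B3LYP-D3(BJ)/def2-SVP in the gas phase, in electronic energy, above the reactant at its lowest located minimum. The blind forecast of 21.0 kcal/mol for the barrier in electronic energy above the reactant at its lowest located minimum at ωB97M-V/def2-TZVP//B3LYP-D3(BJ)/def2-SVP in the gas phase proved 2.3 kcal/mol too low.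

And the far side of that climb? Here we write down a reaction energy of 5.1 kcal/mol at ωB97M-V/def2-TZVP//B3LYP-D3(BJ)/def2-SVP in the gas phase, in electronic energy, between the reactant and the product, each at its lowest located minimum.

Next we look at the one bond that forms. The optimised structure has N4-N1 measuring 1.88 Å at the transition state. The forecast of 1.95 Å for N4-N1 proved 0.07 Å too long, which counts as a hit. The closed ring has N4-N1 measuring 1.36 Å at the product end of the path.

Lengths alone leave the electrons off the board, so we add them. The bond orders are of Wiberg's kind, in the IAO basis and the charges are IAO charges, at B3LYP-D3(BJ)/def2-SVP.

The two atoms that join have charges we can set side by side, and we start with the ring nitrogen: the calculation has N4 with a charge of -0.36 e at the reactant end of the path and N4 with a charge of -0.19 e at the transition state. The end of the chain shows N1 with a charge of -0.13 e at the reactant end of the path and N1 with a charge of -0.10 e at the transition state.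

Now the bond orders at the saddle point. The new bond appears as N4-N1 with a bond order of 0.53. Along the chain we find C5-N7 with a bond order of 1.21 and N3-N1 with a bond order of 2.00. Along the path the bonds change in one stage. N4-N1 stands at 45% of its change in bond order at the transition state.

Where on the path does the saddle point stand? The blind forecast that the transition state would be central holds: the saddle point is central.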